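A: Take the groups first, in `c1(ccc2c(cn[nH]2)c1)NC(N(c1sc(c[c:1]1)C(C)(C)C)C[CH:3]=[CH2:4])=O>>N1(c2[c:1]([CH2:4][CH:3]C1)cc(s2)C(C)(C)C)C(=O)Nc1ccc2[nH]ncc2c1`. C1 is a thiophene ring carbon with an unpaired electron. The ring carbon next to it bears a urea nitrogen, and that nitrogen carries an allyl group, with C4 as its terminal carbon and C3 as its inner alkene carbon.

B: Which bonds change?

A: C4-C1 forms and C4-C3 falls to a single bond. The product carries the unpaired electron on C3.

A: The step is an attack of an aryl radical on an allyl group that makes a six-membered ring.

B: What would one expect from the structures alone?

A: The forecaster reasoned that a thienyl radical is very reactive and that it gets no stabilisation from the ring. It expected a strongly exothermic addition with an early transition state, so the forming bond should remain long. It argued that bringing the far alkene carbon over to the radical centre should cost something. It also reasoned that freezing the rotors of the allyl arm should add to the free energy.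

B: And the transition state?

A: The computed structure shows C4-C1 measuring 2.30 Å at the saddle, beside C4-C3 of length 1.35 Å at the saddle point. The guess of 2.29 Å for C4-C1 turned out 0.01 Å too short.

B: How does the alkene bond look on either side?

A: The calculation finds C4-C3 measuring 1.32 Å at the path's reactant end and C4-C3 measuring 1.49 Å at the product end.

B: How large is the barrier?

A: Gas-phase free energy (Grimme's treatment of low modes, at 298 K and 1 atm) is meant, counted from the path's first minimum. Coordinates and energies were obtained with OrbMol v2, which is a neural network potential. This step has a barrier of 6.6 kcal/mol. The blind forecast of 9.8 kcal/mol for the barrier came out 3.2 kcal/mol too high. The path began from one initial conformer.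

B: And where does the step finish?

A: The ring closure comes with a reaction energy of -37.5 kcal/mol, from start to end of the path. The potential aims to copy ωB97M-V with def2-TZVPD.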